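`O=C(C(F)(F)F)/[CH:3]=[S+:6]/[O-:2].CCOC(=O)C[C:1]#[CH:7]`

How high is the barrier of this step on one set of optimised structures, and by how much does each other level differ from the level of the geometry? The ring in which the bonds change holds five atoms at the saddle point, C3, S6, O2, C1 and C7, and the step as drawn is `O=C(C(F)(F)F)/[CH:3]=[S+:6]/[O-:2].CCOC(=O)C[C:1]#[CH:7]>>CCOC(=O)C[C:1]1=[CH:7][C@H:3](C(=O)C(F)(F)F)[S:6][O:2]1`. The step drawn here, read from left to right, is a 1,3-dipolar cycloaddition of a sulfine (a thiocarbonyl oxide) to an alkyne. This sulfine has two forms, and this step starts from the one with the larger group on carbon across from the oxygen; its barrier and reaction energy count from that form alone. Two bonds form, C3-C7 and O2-C1. C3-S6 drops to a single bond, and C7-C1, triple in the alkyne, is double in the product. The saddle point is s-cis: the non-reacting carbonyl group on C3 has its oxygen on the same side of its bond to C3 as the double bond C3-S6.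

The saddle point and the minima on both sides were optimised at B3LYP-D3(BJ)/def2-SVP, and every other level is a single point on those geometries. What barrier and what reaction energy belong to the geometry's own level, and what do the other levels give? Energies are given in electronic energy at B3LYP-D3(BJ)/def2-SVP in the gas phase and a barrier is counted from the separated molecules, unless something else is named. The calculation gives a barrier that comes to 7.4 kcal/mol in electronic energy above the separated molecules at B3LYP-D3(BJ)/def2-SVP in the gas phase. Beside it stands a reaction energy of -66.2 kcal/mol in electronic energy between the separate, relaxed molecules of the two sides at B3LYP-D3(BJ)/def2-SVP in the gas phase.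

The next level keeps the functional of the geometry's own level and changes the basis set. Here the step has a barrier that comes to 16.2 kcal/mol in electronic energy above the separated molecules at B3LYP-D3(BJ)/def2-TZVP//B3LYP-D3(BJ)/def2-SVP in the gas phase. Its energy of reaction comes out as a reaction energy of -47.4 kcal/mol in electronic energy between the separate, relaxed molecules of the two sides at B3LYP-D3(BJ)/def2-TZVP//B3LYP-D3(BJ)/def2-SVP in the gas phase. From B3LYP-D3(BJ)/def2-SVP to B3LYP-D3(BJ)/def2-TZVP//B3LYP-D3(BJ)/def2-SVP the barrier, counted from the separated molecules, rises by 8.8 kcal/mol; both barriers are in electronic energy in the gas phase.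

Two other functionals follow with that same basis set. With the first of them, the calculation yields a barrier that comes to 15.4 kcal/mol in electronic energy above the separated molecules at PBE0-D3(BJ)/def2-TZVP//B3LYP-D3(BJ)/def2-SVP in the gas phase, together with a reaction energy of -56.4 kcal/mol in electronic energy between the separate, relaxed molecules of the two sides at PBE0-D3(BJ)/def2-TZVP//B3LYP-D3(BJ)/def2-SVP in the gas phase. From B3LYP-D3(BJ)/def2-SVP to PBE0-D3(BJ)/def2-TZVP//B3LYP-D3(BJ)/def2-SVP the barrier, counted from the separated molecules, rises by 8.0 kcal/mol; both barriers are in electronic energy in the gas phase. Then comes the second, with a barrier that comes to 20.3 kcal/mol in electronic energy above the separated molecules at M06-2X/def2-TZVP//B3LYP-D3(BJ)/def2-SVP in the gas phase. The same structures give it a reaction energy of -53.6 kcal/mol in electronic energy between the separate, relaxed molecules of the two sides at M06-2X/def2-TZVP//B3LYP-D3(BJ)/def2-SVP in the gas phase. From B3LYP-D3(BJ)/def2-SVP to M06-2X/def2-TZVP//B3LYP-D3(BJ)/def2-SVP the barrier, counted from the separated molecules, rises by 12.9 kcal/mol; both barriers are in electronic energy in the gas phase.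

The last functional appears with both basis sets. ωB97X-D/def2-SVP shares its basis set with the geometry's own level, and the step there has a barrier that comes to 13.6 kcal/mol in electronic energy above the separated molecules at ωB97X-D/def2-SVP//B3LYP-D3(BJ)/def2-SVP in the gas phase. Its reaction energy is a reaction energy of -70.7 kcal/mol in electronic energy between the separate, relaxed molecules of the two sides at ωB97X-D/def2-SVP//B3LYP-D3(BJ)/def2-SVP in the gas phase. From B3LYP-D3(BJ)/def2-SVP to ωB97X-D/def2-SVP//B3LYP-D3(BJ)/def2-SVP the barrier, counted from the separated molecules, rises by 6.2 kcal/mol; both barriers are in electronic energy in the gas phase. With the other basis set, the calculation arrives at a barrier that comes to 22.5 kcal/mol in electronic energy above the separated molecules at ωB97X-D/def2-TZVP//B3LYP-D3(BJ)/def2-SVP in the gas phase. The reaction there has a reaction energy of -52.2 kcal/mol in electronic energy between the separate, relaxed molecules of the two sides at ωB97X-D/def2-TZVP//B3LYP-D3(BJ)/def2-SVP in the gas phase. From B3LYP-D3(BJ)/def2-SVP to ωB97X-D/def2-TZVP//B3LYP-D3(BJ)/def2-SVP the barrier, counted from the separated molecules, rises by 15.1 kcal/mol; both barriers are in electronic energy in the gas phase.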